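Both channels begin with the same reactant, `[H]/[N:6]=[N:10]/[C:3](N)([NH:2]C)[NH:4][CH3:1]`. Its carbon C3 carries four nitrogen substituents: an amino group, two methylamino groups and a diazenyl group. What differs between the channels is which of these groups takes part and what is made of them.

What does channel 1 do? With labels it reads `[H]/[N:6]=[N:10]/[C:3](N)([NH:2]C)[NH:4]C>>C/[N:2]=[C:3](\N)[N:10]([NH2:6])[NH:4]C`. Two bonds form and two bonds break. The hydrogen H2 sits on N2 in the reactant and on N6, the outer nitrogen of the diazenyl group, in the product: N2-H2 breaks and N6-H2 forms. The methylamino nitrogen N4 is bonded to C3 in the reactant and to N10 in the product: N4-C3 breaks and N10-N4 forms. C3-N2 rises to a double bond, and N10-N6 drops to a single bond. The product is one molecule, `C/N=C(\N)N(N)NC`, and the reacting atoms form a ring of six atoms at the transition state.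

What does channel 2 do? It reads `[H]/N=N/[C:3](N)([NH:2]C)[NH:4][CH3:1]>>[H]/N=N/[C:3](N)=[N:4]\[H].C[NH:2][CH3:1]`. Here the diazenyl group keeps its bonds as drawn. The methyl carbon C1 is bonded to N4 in the reactant and to N2 in the product: C1-N4 breaks and C1-N2 forms. N2-C3 breaks as well, which gives dimethylamine, `CNC`, beside `[H]/[N:4]=[C:3](N)\N=N\[H]`. C3-N4 rises to a double bond. The reacting atoms form a ring of four atoms at the transition state.

Three questions are open. How far has each bond come at each saddle point? How evenly do the bonds of each channel change? How high are the two barriers?

A word on the measure is needed: bond orders are Wiberg bond orders in the IAO basis, at B3LYP-D3(BJ)/def2-SVP on the data set's geometries.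

How far have the bonds to H2 come in channel 1? The answer is that N2-H2 has made 80% of its change in bond order at the transition state of channel 1, and N6-H2 has made 77% of its change in bond order. Set side by side, at the transition state of channel 1, N2-H2 and N6-H2 are about equally far along.

And the two bonds of N4 in the same picture? Here N4-C3 has made 45% of its change in bond order at the transition state of channel 1, and N10-N4 has made 34% of its change in bond order. Against the hydrogen shift, at the transition state of channel 1, N2-H2 is further along than N4-C3, and at the transition state of channel 1, N6-H2 is further along than N10-N4.

Where does that place the saddle point as a whole? Over the set, the four forming and breaking bonds have made 59% of their change in bond order on average at the transition state of channel 1, and the transition state of channel 1 is central.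

How far have the bonds of the methyl carbon come in channel 2? The bond orders show that C1-N4 has made 54% of its change in bond order at the transition state of channel 2, and C1-N2 has made 45% of its change in bond order.

What of the bond that releases the amine? For it, N2-C3 has made 11% of its change in bond order. In comparison, at the transition state of channel 2, C1-N4 is further along than N2-C3, and at the transition state of channel 2, N2-C3 is less advanced than C1-N2.

Where does this saddle point stand as a whole? Over its set, the three forming and breaking bonds have made 37% of their change in bond order on average at the transition state of channel 2, and the transition state of channel 2 is early.

How evenly do the bonds change in each channel? On that measure, the synchronicity at the transition state of channel 1, 0.78, is larger than that at the transition state of channel 2, 0.65.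

Now the energies. For all of them, the level is B3LYP-D3/TZVP in the gas phase and the energies are given in electronic energy, unless something else is named; a barrier is counted from the reactant as the data set optimised it on its own. The energies are the RGD1 data set's own, at B3LYP-D3/TZVP; the set assigned each saddle point to its reaction with a trained classifier and reports no path followed from any of them at a DFT level; bond orders and charges are ours, at B3LYP-D3(BJ)/def2-SVP on the data set's geometries.

How do the two product sides compare? By the computed energies, the reaction energy in electronic energy at B3LYP-D3/TZVP in the gas phase (between the molecules of the two sides, each as the data set optimised it on its own) on channel 2, 12.8 kcal/mol, is higher than that on channel 1, 1.2 kcal/mol.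

How high are the barriers? The calculation finds that going from channel 1 to channel 2 raises the barrier in electronic energy at B3LYP-D3/TZVP in the gas phase (above the reactant as the data set optimised it on its own) by 31.6 kcal/mol, from 52.0 kcal/mol to 83.6 kcal/mol.

Which channel does that single out? In the computed numbers, channel 1 has the lower barrier of the two channels told here.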